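The first partner, `[H]/N=[C:3](/C)[NH2:5]`, carries on its carbon C3 a methyl group, a doubly bonded imine nitrogen and the amino group N5. The second partner, `N/[CH:6]=[CH:8]/O`, is an alkene whose carbon C6 bears an amino group and whose carbon C8 bears a hydroxyl group. In the product `[H]/N=[C:3](/C)[CH:8](O)[CH:6](N)[NH2:5]` the amino group has moved. C3-C8 forms and N5-C6 forms, while C3-N5 breaks, and the alkene bond C8-C6 drops to a single bond. The four reacting atoms C3, N5, C6 and C8 make up a ring of four atoms at the transition state.

From the structures one would expect a polar and staggered course. The forecaster reasoned that C3 should be the electrophilic site, since two nitrogens flank it. It reasoned that the amino group on C6 should make C8 the nucleophilic carbon, so that C8 would attack C3. The forecaster pictured positive character left on C6, which N5 would then capture while still attached to C3. Only then was C3-N5 expected to give way, so that N5-C6 should change before C3-N5. The forecaster argued that the cleavage would fall behind the saddle point, so the transition state should be late. It also expected a path in two stages, of which the second would be the breaking of C3-N5. For a four-centre exchange of neutral molecules the forecaster expected a demanding climb, which the polar groups should ease.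

Two conventions come before the numbers. For the energies, barriers are counted from the complex of the two partners; unless something else is named they are given in electronic energy, in the gas phase, at B3LYP-D3(BJ)/def2-SVP. For the bonds, by bond order is meant the Wiberg bond order in the IAO basis.

The carbon-carbon contact is the thing to look at in the middle of the stretch, next to the two bonds of N5: 50% into the stretch of the path in which the bonds change, the electronic energy at B3LYP-D3(BJ)/def2-SVP in the gas phase stands at 63.5 kcal/mol above the complex of the two partners; C3-C8 is 1.65 Å long (bond order 0.75), N5-C6 is 2.30 Å long (0.19), C3-N5 is 1.52 Å long (0.88). Where does the saddle point stand? In the calculation, the transition state lies at 60% of the stretch of the path in which the bonds change. The top of the profile amounts to a 66.5 kcal/mol barrier in electronic energy above the complex of the two partners at B3LYP-D3(BJ)/def2-SVP in the gas phase. A single-point energy on the same geometries gives a 63.6 kcal/mol barrier in electronic energy above the complex of the two partners at ωB97M-V/def2-TZVP//B3LYP-D3(BJ)/def2-SVP in the gas phase. On the height: the blind forecast of 38.0 kcal/mol for the barrier in electronic energy above the complex of the two partners at B3LYP-D3(BJ)/def2-SVP in the gas phase was 28.5 kcal/mol too low.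

Beyond the top the amino group is the part to watch, bound on one side to C3 and on the other to C6: 76% into the stretch of the path in which the bonds change, the electronic energy at B3LYP-D3(BJ)/def2-SVP in the gas phase stands at 55.7 kcal/mol above the complex of the two partners; C3-C8 is 1.54 Å long (bond order 0.92), N5-C6 is 1.83 Å long (0.70), C3-N5 is 1.79 Å long (0.45).

In what order do the three bonds change? For the pair of new bonds, along the path N5-C6 lags behind C3-C8. Along the path C3-N5 lags behind C3-C8. As to the two bonds of N5, the blind forecast that N5-C6 would change before C3-N5 along the path does not hold: along the path N5-C6 and C3-N5 change together. The forecast that the path would run in two stages does not hold: the path has a single stage. Regarding the place of the saddle point, the forecast that the transition state would be late does not hold: judged by how far the bond changes have come, the transition state is central.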